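Bonds to make and break in this step: `C[CH2:8]C.NO[CH:6]=[O:9]>>C[CH:8](C)[CH:6](ON)[OH:9]`. By its class are meant the steps of two public data sets, computed anew, that share its pattern of bonds formed, broken and changed in order between the same elements.

The left side holds two neutral molecules. The first, `C[CH2:8]C`, is propane, an open chain of three carbons. Its labelled atom C8 is the middle carbon, bonded to two methyl groups and carrying two hydrogens, one of which is H8. The partner, `NO[CH:6]=[O:9]`, is a formate ester of hydroxylamine. Its carbon C6 carries one hydrogen, a double bond to O9 and a single bond to the ester oxygen, and that oxygen carries an amino group. Neither molecule has a ring as drawn, and neither has a formal charge.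

Four atoms react: C8 and H8 from propane, C6 and O9 from the ester. C8-H8 breaks. H8 ends up on O9, and H8-O9 is a new bond. C8-C6 forms, a new carbon-carbon bond that joins the two molecules. C6-O9 drops to a single bond. The link from C6 to the ester oxygen and the link from that oxygen to nitrogen stand on both sides of the arrow as drawn. The step is an addition of a carbon-hydrogen bond of propane across the carbonyl group of the ester. At the saddle point the reacting atoms C8, H8, O9 and C6 form a ring of four atoms.

The product, `C[CH:8](C)[CH:6]([OH:9])ON`, is one open-chain molecule. C6 now bears a hydroxyl group, an isopropyl group through C8, the aminooxy group and its own hydrogen.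

Counted from the separated molecules: electronic energies, gas phase, geometries from B3LYP-D3(BJ)/def2-SVP throughout. Between B3LYP/def2-SVP and B3LYP-D3(BJ)/def2-SVP this step's barrier moves by -5.1 kcal/mol: from 81.0 kcal/mol to 75.9 kcal/mol. For that change the class's median is -4.8 kcal/mol over 89 steps computed alike; eight of ten lie between -6.6 kcal/mol and -3.8 kcal/mol; this step lies inside that span. What to allow for on a next step of this class computed alike: 1.8 kcal/mol around the barrier at B3LYP/def2-SVP with the class's median added, as in eight of ten or more of these steps. For this step the sum is 76.2 kcal/mol and the barrier at B3LYP-D3(BJ)/def2-SVP 75.9 kcal/mol: 0.3 kcal/mol apart, within the allowance; without the median added the miss is 5.1 kcal/mol; this step is one of the 89 steps counted.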